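The forecaster saw two drawn molecules, the product, and the list of bonds that change. It saw no energy, no optimised geometry and no bond order.

What do the structures alone say? To name the two molecules, partner A is `C/[CH:9]=[CH:1]\[OH:6]`, which bears C1, H6, O6 and C9, and partner B is `[CH2:7]=[NH:2]`, which bears N2 and C7. In the product `[CH3:7][NH:2][CH:9](C)[CH:1]=[O:6]` the former H6 sits on C7, and C9 is bonded to N2. C7-H6 forms, C9-N2 forms, and O6-H6 breaks. C1-O6 rises to a double bond, C9-C1 drops to a single bond, and C7-N2 drops to a single bond. The reacting atoms C9, C1, O6, H6, C7 and N2 close a ring of six atoms at the transition state.

How high did the forecaster expect the barrier to be? The forecaster reasoned that the hydroxyl hydrogen should be given up readily and that the nitrogen should bond easily to the end carbon of the enol. It thought that separated charge at the transition state would make the climb easier than in an all-carbon relative. The forecaster argued that lining up six atoms and breaking the bond from oxygen to hydrogen would still cost energy, so it expected a barrier of middling height.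

Which lengths did it expect? The forecaster pictured the new bond from carbon to nitrogen as long, as a partly made bond in a cyclic transfer should be. It reasoned that the bond from oxygen to hydrogen would be stretched yet unbroken, since the hydrogen should be roughly midway in its transfer. On the look of the transition state, the forecaster judged that it would be central.

How long are the changing bonds at the computed saddle point? The optimised structure has C9-N2 at 2.20 Å at the transition state, against C9-N2 at 1.46 Å at the product end of the path. On this bond, the blind forecast of 2.05 Å for C9-N2 at the transition state came out 0.15 Å too short, which counts as a hit.

Next comes the bond that breaks. The hydroxyl bond starts as O6-H6 at 0.97 Å at the reactant end of the path and is found as O6-H6 at 1.27 Å at the transition state. The forecast of 1.22 Å for O6-H6 came out 0.05 Å too short, which counts as a hit. The hydrogen's new bond appears as C7-H6 at 1.33 Å.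

What does the climb cost? For the energies, barriers are counted from the separated molecules; unless something else is named they are given in electronic energy, in the gas phase, at ωB97M-V/def2-TZVP//B3LYP-D3(BJ)/def2-SVP. At the level of the geometry, the 45.0 kcal/mol of electronic energy to distort partner A, the 13.5 kcal/mol of electronic energy to distort partner B and the electronic interaction energy of -28.7 kcal/mol between them add up to the barrier of 29.8 kcal/mol in electronic energy above the separated molecules at B3LYP-D3(BJ)/def2-SVP in the gas phase. The single-point energy on that geometry yields a barrier in electronic energy above the separated molecules at ωB97M-V/def2-TZVP//B3LYP-D3(BJ)/def2-SVP in the gas phase that comes to 39.6 kcal/mol. As to the height, the blind forecast of 26.0 kcal/mol for the barrier in electronic energy above the separated molecules at ωB97M-V/def2-TZVP//B3LYP-D3(BJ)/def2-SVP in the gas phase came out 13.6 kcal/mol too low.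

How far have the bonds come at the top? Here the charges are IAO charges and the bond orders are of Wiberg's kind, in the IAO basis, at B3LYP-D3(BJ)/def2-SVP. For the three bonds that form or break, O6-H6 stands at 53% of its change in bond order at the transition state, C7-H6 stands at 49% of its change in bond order, and C9-N2 stands at 38% of its change in bond order. Over the set, the three forming and breaking bonds have made 46% of their change in bond order on average. Regarding where the saddle point lies along the path, the blind forecast that the transition state would be central holds: this is a central transition state.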